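`[c:7]1([c:3]2c(c(c[cH:2]1)C#N)cccc2)-[n:5]1[c:8]2c(nccc2)n[c:6]1[S:4]C(C(=O)O)(C)C`, case A, begins at a carboxylic acid on a carbon that also holds a pair of methyl groups; that carbon is bonded to S4, and S4 to C6 of an imidazole ring. A pyridine is fused to this imidazole, with its ring nitrogen attached to the fusion carbon away from N5, while C8 is the fusion carbon bonded to N5. From N5 the bond N5-C7 leads to a naphthalene that carries a cyano group on the carbon opposite C7. `CN(C)c1ccccc1C[S@@+:10]([O-])[c:14]1nc[cH:15][n:11]1-[c:13]1[c:9]2ccccc2cc[n:12]1`, case B, begins at a dimethylamino group on a benzene ring; the neighbouring ring carbon holds a methylene group, which leads to S10, a sulfur bearing an oxygen, and S10 is bonded to C14 of an imidazole ring. From N11 of that ring the bond N11-C13 leads to an isoquinoline. A neural network potential named OrbMol v2 gave both energies and geometries. At both axes an imidazole nitrogen is bonded to a ring carbon of a fused aromatic system, and the imidazole carbon beside that nitrogen carries sulfur. Each shows a biaryl-type turn through the plane. The partner rings differ at the moving part: the naphthalene holds only carbon atoms in its rings, whereas the isoquinoline holds a ring nitrogen, and only the imidazole of case A is fused. The sulfur of case A is a thioether link, and that of case B belongs to a sulfoxide. These molecules differ in more than the groups next to the axis. Next to the axis of case A, C8 belongs to a fused ring, C6 bears a sulfur substituent, C2 bears a hydrogen and C3 belongs to a fused ring. In the flat form of case A C6 lines up with C2, and C8 with C3. The twist about N5-C7 of case A moves from about 75° through 21° at the saddle point to about 70°. On the edge where C6 of case A faces C2, the closest contact at the transition state is S4···H2 at 2.33 Å. The cyano group lies on the line of the axis, and the turn carries it round in place. The potential imitates ωB97M-V with def2-TZVPD. Around N11-C13 of case B, C9 belongs to a fused ring, N12 is bare, C14 bears a sulfur substituent and C15 bears a hydrogen. Going through the plane brings C14 of case B past N12 and C15 past C9. The angle between the two ring planes of case B goes from about 45° before the turn to 3° in the transition state and to about 60° after the turn. At the saddle point, where C14 of case B meets N12, S10···N12 is down to 2.73 Å. Counting starts at the first minimum, in gas-phase electronic energy. The paths involve a saddle point 29.8 kcal/mol above the start for case A and a climb of 7.2 kcal/mol to the saddle point for case B. Each barrier comes from one starting conformer only. The end minus the start of case A is 0.9 kcal/mol, too little to call one the lower. Each molecule has a single located saddle point here, and others may exist. The end of case B lies at 0.4 kcal/mol against the start, which counts as level. Case A has the higher barrier, 22.6 kcal/mol above that of case B.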